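On seeing `C/[CH:5]=[C:4](O)\[C:2](N)=[N:1]\C` beside `C[C@H:5]1[C:4](O)=[C:2](N)[N:1]1C`, the forecaster thought of a thermal ring closure in which the two ends of a four-atom chain bond to one another. The chain runs N1, C2, C4, C5. N1 carries a methyl group, C2 an amino group, C4 a hydroxy group and C5 a methyl group and a hydrogen. As drawn, C5-N1 forms, and the reacting atoms make a ring of four atoms.

What happens to the other bonds of the chain? C2-N1 drops to a single bond. C4-C5 drops to a single bond. C2-C4 rises to a double bond. The whole change is `C/[N:1]=[C:2](N)/[C:4](O)=[CH:5]\C>>C[N:1]1[C:2](N)=[C:4](O)[C@@H:5]1C`.

What would the closure cost? The forecaster reasoned that the open chain would give up its extended conjugation, including what the amino and hydroxy groups feed into it. It expected only one double bond to survive in the small ring, with no new conjugation to make up for the loss. The forecaster concluded that the closure should run uphill in energy. It also thought that the donor groups facing the imine end would give the transition state some polar character, and that this should take something off the barrier. The forecaster held that the barrier would still be out of reach without heating.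

Where would the transition state lie? The forecaster argued that an uphill closure should have a transition state like the product, with the twisting of the chain ends advanced. It therefore expected a late transition state.

How long would the forming bond be there? The forecaster reasoned from carbon-carbon closures of this type, and it thought that the smaller nitrogen atom and the polar character of the new bond should pull the distance inward.

Now the geometry. The calculation gives a C5-N1 distance of 2.05 Å at the transition state, and afterwards a C5-N1 distance of 1.52 Å at the product end of the path. As for the course of the path, the path runs in one stage.

How far have the bonds changed at the saddle point? A convention is needed: charges are IAO charges and bond orders are Wiberg bond orders in the IAO basis, at B3LYP-D3(BJ)/def2-SVP. The calculation gives a bond order of 0.53 for C5-N1 at the transition state, and C5-N1 has covered 54% of the way to its product bond order. Along the rest of the chain it finds a bond order of 1.25 for C4-C5, a bond order of 1.37 for C2-C4 and a bond order of 1.31 for C2-N1.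

What of the charge on the two ends? The calculation puts -0.18 e on C5 at the reactant end of the path and -0.37 e on N1. The saddle point has -0.01 e on C5 at the transition state and -0.31 e on N1.

How high is the climb? A word on the energies: unless something else is named, an energy here is an electronic energy at ωB97M-V/def2-TZVP on geometries from B3LYP-D3(BJ)/def2-SVP in the gas phase, and a barrier is counted from the minimum at the reactant end of the path. The calculation gives a barrier of 54.5 kcal/mol in electronic energy above the minimum at the reactant end of the path at ωB97M-V/def2-TZVP//B3LYP-D3(BJ)/def2-SVP in the gas phase. For the whole step it gives a reaction energy of 25.1 kcal/mol in electronic energy between the minima at the two ends of the path at ωB97M-V/def2-TZVP//B3LYP-D3(BJ)/def2-SVP in the gas phase.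

The guesses can be taken one at a time. On the distance: the blind forecast of 2.05 Å for C5-N1 at the transition state came out exactly right, which counts as a hit. On the place of the saddle point along the path: the blind forecast that the transition state would be late does not hold: this is a central transition state. On the height: the blind forecast of 38.0 kcal/mol for the barrier in electronic energy above the minimum at the reactant end of the path at ωB97M-V/def2-TZVP//B3LYP-D3(BJ)/def2-SVP in the gas phase came out 16.5 kcal/mol too low.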